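The step as drawn is `C[BH-:3](C)[N+:5](Cc1ccccc1)=[CH2:8]>>C[B:3](C)[N:5](Cc1ccccc1)[CH3:8]`. On the left, boron B3 carries two methyl groups and the hydrogen H3, and it is bonded to nitrogen N5. N5 carries a benzyl group and is joined by a double bond to the methylene carbon C8. The formal charges are negative on B3 and positive on N5.

On the right, both formal charges are gone, and C8 with the former H3 on it is a methyl group on N5. The B3-H3 bond breaks and the H3-C8 bond forms. C8-N5 drops to a single bond.

As drawn, from left to right, this step is a hydride shift from boron to carbon in the Lewis adduct of a borane and an imine. The step starts from the Lewis adduct of the borane and the imine, and the B-N bond stays; the saddle point and the path are computed here for that adduct alone, in the gas phase.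

The saddle point and the minima on both sides were optimised at B3LYP-D3(BJ)/def2-SVP. Every other level here is a single point on those geometries.

How high is the barrier to carrying H3 from B3 over to C8? Energies are given in electronic energy at B3LYP-D3(BJ)/def2-SVP in the gas phase and a barrier is counted from the reactant at its lowest located minimum, unless something else is named. For this step the calculation arrives at a barrier of 28.5 kcal/mol at B3LYP-D3(BJ)/def2-SVP in the gas phase, in electronic energy, above the reactant at its lowest located minimum.

What do the other two levels give on the same geometries? With the basis set exchanged, the single points on those geometries come to a barrier of 28.9 kcal/mol at B3LYP-D3(BJ)/6-31G(d)//B3LYP-D3(BJ)/def2-SVP in the gas phase, in electronic energy, above the reactant at its lowest located minimum. With functional and basis set both exchanged, the single points on the same geometries yield a barrier of 28.6 kcal/mol at ωB97X-D/def2-TZVP//B3LYP-D3(BJ)/def2-SVP in the gas phase, in electronic energy, above the reactant at its lowest located minimum.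

Where does the product lie against the reactant? The optimised minima give a -36.1 kcal/mol reaction energy at B3LYP-D3(BJ)/def2-SVP in the gas phase, in electronic energy, between the reactant and the product, each at its lowest located minimum. On those geometries, the exchanged basis set gives a -35.2 kcal/mol reaction energy at B3LYP-D3(BJ)/6-31G(d)//B3LYP-D3(BJ)/def2-SVP in the gas phase, in electronic energy, between the reactant and the product, each at its lowest located minimum. On the same geometries, the remaining level gives a -37.0 kcal/mol reaction energy at ωB97X-D/def2-TZVP//B3LYP-D3(BJ)/def2-SVP in the gas phase, in electronic energy, between the reactant and the product, each at its lowest located minimum.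

How far does each single-point barrier stand from the barrier at the level of the geometries? Taking the levels in the order used above, from B3LYP-D3(BJ)/def2-SVP to B3LYP-D3(BJ)/6-31G(d)//B3LYP-D3(BJ)/def2-SVP the barrier, counted from the reactant at its lowest located minimum, moves by 0.4 kcal/mol: the two values count as about the same; both barriers are in electronic energy in the gas phase. For the remaining level, from B3LYP-D3(BJ)/def2-SVP to ωB97X-D/def2-TZVP//B3LYP-D3(BJ)/def2-SVP the barrier, counted from the reactant at its lowest located minimum, moves by 0.1 kcal/mol: the two values count as about the same; both barriers are in electronic energy in the gas phase.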